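`[H]/N=[CH:2]/[O:10][N:1]=[C:6]=N>>[H]/N=[CH:2]/[N:1]([C:6]#[NH+])[O-:10]` is the first reaction and `C#C[C@@H:4](C#N)[NH2:11]>>C#C[C-:4](C#N)[NH3+:11]` is the second reaction.

The first reaction starts from one open chain, `[H]/N=[CH:2]/[O:10][N:1]=[C:6]=N`, built of six heavy atoms. At one end stands an imine group: C2 is doubly bonded to a nitrogen that bears one hydrogen, carries one hydrogen of its own, and is singly bonded to O10. O10 is the bridge of the chain, and its other bond goes to N1. From N1 a cumulated unit runs to the far end: N1 is doubly bonded to C6, and C6 is doubly bonded to a terminal nitrogen with one hydrogen. Three bonds to hydrogen are drawn, two on nitrogen atoms and one on C2, and every atom is free of formal charge. The change is a shift of a carbon atom between two neighbouring atoms. C2-O10 breaks and C2-N1 forms: the imine group leaves the oxygen and arrives at the nitrogen next to it. One bond forms and one breaks. O10 remains attached to N1, and this is its one remaining bond. N1-C6 drops to a single bond. In the product `[H]/N=[CH:2]/[N:1]([C:6]#[NH+])[O-:10]` N1 has three single bonds, to C2, to O10 and to C6. O10 carries a negative formal charge. C6 is drawn with a triple bond to the terminal nitrogen, which carries the positive formal charge and keeps its hydrogen. New at the end are the carbon-nitrogen link at N1 and a pair of opposite formal charges, three bonds apart. All three bonds to hydrogen are drawn on both sides at the same atoms. The level is ωB97M-V/def2-TZVP on geometries from B3LYP-D3(BJ)/def2-SVP in the gas phase throughout; each barrier is counted from the minimum at the reactant end of the path. A frequency calculation at B3LYP-D3(BJ)/def2-SVP gives the zero-point and thermal terms; the temperature is 298.15 K. The barrier of the first reaction, kind by kind, in kcal/mol: 59.7 (electronic energy), 57.9 (with zero-point energy), 57.6 (enthalpy), 58.3 (free energy, harmonic, 1 atm), 58.1 (free energy, low modes after Grimme, 1 M).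

The second reaction starts from `C#C[C@@H:4](C#N)[NH2:11]`, a branched molecule with one central carbon, C4. C4 has four different partners: an ethynyl group, a cyano group, the amino nitrogen N11 and the hydrogen H4. Four bonds to hydrogen are drawn: one at the end of the ethynyl group, two on N11, and C4-H4. The event is again a shift between two neighbouring atoms, and here the migrating atom is H4. C4-H4 breaks and N11-H4 forms; one bond breaks and one forms. The link between C4 and N11 is single on both sides, and the triple bonds of the ethynyl and cyano groups are drawn untouched. In the product `C#C[C-:4](C#N)[NH3+:11]` C4 has three partners and a negative formal charge, and N11 has three hydrogens, four bonds and a positive formal charge. The opposite charges sit on directly bonded atoms. The count of bonds to hydrogen is four on both sides; one of them has exchanged its carbon partner for a nitrogen partner. The barrier of the second reaction, kind by kind, in kcal/mol: 63.9 (electronic energy), 59.7 (with zero-point energy), 60.0 (enthalpy), 59.3 (free energy, harmonic, 1 atm), 59.4 (free energy, low modes after Grimme, 1 M). Moving the standard state from 1 atm to 1 M leaves both free-energy barriers as they are: in each reaction one species goes in and one saddle point comes out. The low modes' treatment after Grimme moves the first reaction's barrier by about -0.1 and the second's by about 0.0 kcal/mol in the last step, apart from the standard state.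

The drawings show several common features. Each reaction rearranges one molecule into one isomer. In each, a single atom moves from one atom to the atom next to it, and in each one bond forms and one breaks. Each turns a reactant free of formal charge into a product with one positive nitrogen and one negative atom. The drawings also show differences. In the first reaction the moving atom is a carbon with an imine group built on it, it leaves an oxygen, and the negative charge ends on that oxygen. In the second reaction the moving atom is a hydrogen, it leaves a carbon, and the negative charge ends on that carbon. The first reaction redraws its cumulated double bonds into a single and a triple bond, while the second keeps every multiple bond in place. The first reactant is a chain with one oxygen and three nitrogens; the second carries one amino and one cyano nitrogen in a branched heavy-atom skeleton. When the two sets of named atoms are compared, one or more of the bonds that form or break in the second reaction end at a hydrogen atom, in the first reaction none does; both start from one molecule and end as one. Between the carbon shift and the hydrogen shift the calculation finds that the second reaction's barrier is the higher in both: by 4.2 kcal/mol in electronic energy and by 1.3 kcal/mol in free energy (low modes after Grimme, 1 M), a gap narrower by 2.9 kcal/mol. Regarding the carbon shift from O10 to N1, among the 5,257 reactions from one molecule with no hydrogen among the atoms whose bonds form or break the zero-point step has a median of -1.9 and its first and last tenth at -3.3 and -0.8 kcal/mol: the first reaction's, -1.8 kcal/mol, lies between these two tenths. In the passage of H4 from C4 to N11, -4.2 kcal/mol is the second reaction's zero-point step; the 624 reactions from one molecule, where a hydrogen goes from carbon to nitrogen, have a median of -3.9, with the first tenth at -4.9 and the last at -3.1 kcal/mol: it lies between the two tenths. Computed for the hydrogen shift and the carbon shift in turn, zero-point energy shifts the second reaction's barrier by -4.2 and the first reaction's by -1.8 kcal/mol; 2.4 kcal/mol lies between the two steps, and the lower one is the second reaction's. Three bonds to hydrogen are drawn in the chain reactant and four in the branched one, and above 2,500 cm-1 the first reaction has three modes in the reactant and three at the saddle point, the second four and three; in both the first count equals the number of bonds to hydrogen atoms; the second reaction has one such mode fewer at its saddle point and one bond to hydrogen that breaks, C4-H4; the first reaction has none fewer and none that breaks. Sorted by the same dividing line, the first reaction's zero-point step has +0.1 from the modes above 2,500 cm-1 and -1.9 kcal/mol from all other modes together, the second's -4.4 and +0.2 kcal/mol: the part of the modes above 2,500 cm-1 is the lower in the second reaction, by 4.5 kcal/mol. A carbon shift stands beside a hydrogen shift, and in this pair, as in 79 of 100 of its kind, the lower zero-point step is that of the reaction with a hydrogen among the atoms whose bonds form or break. The modes above 2,500 cm-1 are the stretches of the bonds to hydrogen; in the second reaction the one such bond that breaks has no stretch of that kind at the saddle point: it has become the motion over the barrier, which carries no zero-point energy: so the second reaction's barrier with zero-point energy falls.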